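The bonds we have to make and break come straight off the board: `[CH:2](c1c(C)n(-c2ccccc2)c(C)c1C(=O)OCC)=[O:9].[C:8]1N(C(C)=C(N1C)C)C.CO>>c1cccc(c1)-n1c(C)c(c(C(OCC)=O)c1C)[C@@H:2]([c:8]1[n+](c(c(n1C)C)C)C)[O-:9].CO`. C2-C8 forms, joining the aldehyde carbon of the substrate to the carbene carbon of the tetramethylimidazolylidene, and C2-O9 becomes single. In the product, O9 bears a formal negative charge and the five-membered ring of the former carbene bears a formal positive charge. What happens here is an addition of an N-heterocyclic carbene to an aldehyde, with methanol beside the oxygen.

Let us look at the neighbours of the reacting atoms. C2 carries one hydrogen and is attached to a five-membered ring with a phenyl group on its nitrogen. The two ring carbons flanking that attachment carry the ester group and a methyl group. C8 stands between two nitrogens, each with a methyl group, and the other two carbons of its ring carry methyl groups as well. The methanol is drawn the same on both sides of the arrow.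

How close do C2 and C8 come at the saddle point? The computed structure has C2-C8 of length 2.09 Å in the transition state, and beside it we set C2-C8 at 1.52 Å at the end of the path.

How much has each bond changed in that picture? The Wiberg bond orders stem from GFN2-xTB. On the board we write a C2-C8 bond order of 0.37 at the saddle point and a C2-O9 bond order of 1.54.

How high is the barrier, and where does the step finish? Structures and energies come from OrbMol v2, which is a neural network potential. The potential aims to copy ωB97M-V/def2-TZVPD. The electronic energies were corrected by a small network taught on similar steps at the potential's target DFT level. For the energies, the measure is gas-phase electronic energy, from the minimum on the reactant side; at the reactant end the molecules lie together as one complex. Our step has a barrier of 9.2 kcal/mol. For the two sides of the arrow, we write a -7.5 kcal/mol reaction energy, between the two end minima, the products staying together as one complex. One conformer and arrangement of the partners was followed, and a lower one is not ruled out. A hydrogen bond that is not drawn joins a hydroxyl hydrogen of the methanol to O9 at all three points.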